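Start with what you can read off the drawing, class: `C[O:8][C:5][CH2:9]C(F)F>>C[O:8]/[CH:5]=[CH:9]/C(F)F`. On the left, C5 carries the methoxy group through O8 and has just one other neighbour, C9. Count the bonds at C5 and you find two. Next door, C9 holds H9, one further hydrogen and a difluoromethyl group, so the two fluorines stand one carbon beyond C9. On the right, the former H9 stands on C5, the methoxy group and the difluoromethyl group have stayed on their carbons, and C5 and C9 share a double bond.

As drawn, from left to right, this step is a 1,2-shift of hydrogen in a singlet carbene.

Which bonds change as drawn? H9-C9 breaks, H9-C5 is the new bond, and C9-C5 rises to a double bond. So H9 goes from one carbon to its neighbour, and the rest of the skeleton stays connected as it was. What you cannot read off the drawing is the path itself, and for that you need the calculation. The level is B3LYP-D3(BJ)/def2-SVP in the gas phase and the energies are given in electronic energy, unless something else is named; a barrier is counted from the minimum at the reactant end of the path. Also, bond orders are Wiberg bond orders in the IAO basis.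

So take H9 and its two carbons, C9 and C5, and walk from the reactant end. Where does H9 stand at the opening of the stretch we follow? At 8% of the stretch of the path in which the bonds change the electronic energy at B3LYP-D3(BJ)/def2-SVP in the gas phase is 6.6 kcal/mol above the minimum at the reactant end of the path, with H9-C5 at 1.78 Å (bond order 0.08), H9-C9 at 1.13 Å (0.83).

Stay with H9-C9 and H9-C5 as you move on. Where does the transition state lie? The transition state comes at 55% of the stretch of the path in which the bonds change. How much of the change in H9-C9 and H9-C5 has been made there? The two forming and breaking bonds have made 50% of their change in bond order at the transition state, on average: by that measure (under 40% early, over 60% late) it is central; where it lies on the way, in per cent of the stretch, is another measure. The path runs in one stage.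

And how high is the climb you have just made? Here you have a barrier in electronic energy above the minimum at the reactant end of the path at B3LYP-D3(BJ)/def2-SVP in the gas phase that comes to 22.7 kcal/mol. Beside it stands a barrier in electronic energy above the minimum at the reactant end of the path at ωB97M-V/def2-TZVP//B3LYP-D3(BJ)/def2-SVP in the gas phase that comes to 23.8 kcal/mol.

Now go past the saddle point. Look at C5, the carbon that receives H9, and at C9, the carbon that gives it up. Where does H9 stand at the closing point of the stretch? At 95% of the stretch of the path in which the bonds change the electronic energy at B3LYP-D3(BJ)/def2-SVP in the gas phase is 4.2 kcal/mol below the minimum at the reactant end of the path, with H9-C5 at 1.14 Å (bond order 0.87), H9-C9 at 1.73 Å (0.06). Mind you, the point at 95% of that stretch is not the path's end: its energy stands 46.6 kcal/mol above the minimum at the product end of the path. The calculation gives a reaction energy in electronic energy between the minima at the two ends of the path at B3LYP-D3(BJ)/def2-SVP in the gas phase that comes to -50.8 kcal/mol.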